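`CC[C:1]#[N+:7][CH2-:3].CCC[C:5]#[C:6]C`

Two bonds have to be made, C1-C5 and C3-C6, and no drawn bond has to break: `CC[C:1]#[N+:7][CH2-:3].CCC[C:5]#[C:6]C>>CCC[C:5]1=[C:6](C)[CH2:3][N:7]=[C:1]1CC`. I read the left side. C1 carries the ethyl group. N7 stands between C1 and C3. N7 has the formal positive charge, and C3 is the methylene end with the formal negative charge. In the alkyne, C5 carries the propyl group and C6 the methyl group. As drawn, from left to right, this step is a 1,3-dipolar cycloaddition of a nitrile ylide to an alkyne.

Now the right side. I join C1 to C5 and C3 to C6. So the chain C1, N7, C3 closes onto C5 and C6. C5-C6 and C1-N7 are each triple on the left and double on the right. C5 ends up bonded to C1, C6 and the propyl group. C6 ends up bonded to C5, C3 and the methyl group. C3 is now a ring methylene between C6 and N7. C1 keeps its ethyl group and has C5 as a new neighbour.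

I count the ring in the drawn product: five atoms, four carbons and one nitrogen. Two double bonds stand in it. That settles the connectivity. Open for me: the height of the barrier and the place of the transition state.

I need the ground rules for the numbers. The setting, unless another is named: electronic energy, B3LYP-D3(BJ)/def2-SVP, the gas phase, with a barrier measured from the complex of the two partners. Bond orders are Wiberg bond orders in the IAO basis and charges are IAO charges.

I start with the distances C1-C5 and C3-C6. Once 2% of the stretch of the path in which the bonds change lies behind, the electronic energy at B3LYP-D3(BJ)/def2-SVP in the gas phase has come to 11.8 kcal/mol above the complex of the two partners; C1-C5 measures 2.67 Å (bond order 0.06), C3-C6 measures 2.88 Å (0.05).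

How high is the barrier? The computed path has a barrier that comes to 15.3 kcal/mol above the complex of the two partners, in electronic energy at B3LYP-D3(BJ)/def2-SVP in the gas phase. A second level gives a barrier that comes to 16.6 kcal/mol above the complex of the two partners, in electronic energy at ωB97M-V/def2-TZVP//B3LYP-D3(BJ)/def2-SVP in the gas phase.

Where does the transition state lie? The transition state lies at 28% of the stretch of the path in which the bonds change.

And what kind of transition state is it? Judged by how far the bond changes have come at the transition state, 19% on average (under 40% early, over 60% late), the transition state is early; the per cent of the stretch says where it lies on the way, which is another measure.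

I commit to one picture of the profile now. The path has a single stage.

I go over the barrier and read C1-C5 and C3-C6 again. Once 76% of the stretch of the path in which the bonds change lies behind, the electronic energy at B3LYP-D3(BJ)/def2-SVP in the gas phase has come to 29.6 kcal/mol below the complex of the two partners; C1-C5 measures 1.95 Å (bond order 0.80), C3-C6 measures 1.75 Å (0.88).

From the point at 76% of that stretch the energy has 54.4 kcal/mol yet to fall to the minimum at the product end of the path. The calculation gives a reaction energy of -84.0 kcal/mol between the minima at the two ends of the path, in electronic energy at B3LYP-D3(BJ)/def2-SVP in the gas phase.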